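Question: what does "the barrier" mean for the addition of `C=C` to `[CH2-]/[N+](C)=C\C#N`, and which numbers may be quoted for its one saddle point?

Answer. Begin with the structures as drawn. In `C/[N+:2]([CH2-:7])=[CH:6]/C#N` the positively charged nitrogen N2 carries a methyl group and stands between two carbon ends. C7 is a methylene carbon with the formal negative charge and has only hydrogens beside N2. C6 is drawn with a double bond to N2 and bears a cyano group and one hydrogen. The other molecule, `[CH2:1]=[CH2:5]`, has no substituents at all: C1 and C5 are both methylene carbons. In the product `C[N:2]1[CH2:7][CH2:5][CH2:1][C@@H:6]1C#N` two new bonds appear: C6-C1 forms and C7-C5 forms. The double bond C1-C5 drops to a single bond, and so does the double bond N2-C6. The product as drawn is a five-membered ring with nitrogen in it, and the cyano group sits on the ring carbon next to that nitrogen.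

How high does the saddle point lie above the two molecules, and how does the answer depend on the kind of energy that is quoted? A convention comes before any number: barriers are counted from the separated molecules; unless something else is named they are given in electronic energy, in the gas phase, at ωB97M-V/def2-TZVP//B3LYP-D3(BJ)/def2-SVP.

In that convention the calculation finds a barrier in electronic energy above the separated molecules at ωB97M-V/def2-TZVP//B3LYP-D3(BJ)/def2-SVP in the gas phase that comes to 1.7 kcal/mol. What do the vibrations at rest contribute? With them included the same saddle point has a barrier in electronic energy with zero-point energy above the separated molecules at ωB97M-V/def2-TZVP//B3LYP-D3(BJ)/def2-SVP in the gas phase that comes to 4.0 kcal/mol. The thermal step comes next, and going from electronic energy to enthalpy at B3LYP-D3(BJ)/def2-SVP in the gas phase raises the barrier, counted from the separated molecules, by 1.1 kcal/mol.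

How does the quoted value change beyond that point? As computed, going from electronic energy to free energy (harmonic, 1 atm) at B3LYP-D3(BJ)/def2-SVP in the gas phase raises the barrier, counted from the separated molecules, by 14.0 kcal/mol. The result is a barrier in free energy (harmonic, 1 atm) above the separated molecules at ωB97M-V/def2-TZVP//B3LYP-D3(BJ)/def2-SVP in the gas phase that comes to 15.8 kcal/mol. The free energy of activation is the difference in free energy between the saddle point and the starting molecules, and it is the quantity that enters the rate constant in transition state theory. What does another treatment of the low modes give? With it the step has a barrier in free energy (low modes after Grimme, 1 atm) above the separated molecules at ωB97M-V/def2-TZVP//B3LYP-D3(BJ)/def2-SVP in the gas phase that comes to 15.4 kcal/mol. The standard state remains, and for it the harmonic treatment yields a barrier in free energy (harmonic, 1 M) above the separated molecules at ωB97M-V/def2-TZVP//B3LYP-D3(BJ)/def2-SVP in the gas phase that comes to 13.9 kcal/mol.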